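The (trimethylsilyl)methyl member: `C[Si](C)(C)C[n:3]1[n:9][c:7](C)[o:4][c:6]1=O>>C[Si](C)(C)C[N-:3][N+:9]#[C:7]C.O=[C:6]=[O:4]`. The 3,5-difluorophenyl member: `C[c:7]1[n:9][n:3](-c2cc(F)cc(F)c2)[c:6](=O)[o:4]1>>C[C:7]#[N+:9][N-:3]c1cc(F)cc(F)c1.O=[C:6]=[O:4]`.

Read from left to right, both reactions drawn here are of one class: each is a loss of carbon dioxide from a 1,3,4-oxadiazol-2(3H)-one to a nitrile imine.

Both reactions start from the same five-membered ring, and the ring runs N3, N9, C7, O4, C6 and back to N3. C6 is a carbonyl carbon: it carries an exocyclic oxygen and is bonded to N3 and O4. C7 carries a methyl group and is bonded to O4 and, by a double bond, to N9. N3 and N9 are joined by a single bond. Neither reaction makes a bond between atoms that were apart. Two ring bonds break, C7-O4 and N3-C6. C6-O4 rises to a double bond, and C6 with its two oxygen atoms leaves as carbon dioxide. C7-N9 becomes a triple bond. The other product is an open chain in which C7 still bears its methyl group, N9 has a formal positive charge and N3 a formal negative charge. The one group that is changed is the substituent on N3, an atom that loses a bond. In the (trimethylsilyl)methyl member, N3 bears a methylene carbon, and that carbon bears a silicon atom with three methyl groups. In the 3,5-difluorophenyl member, N3 bears a carbon of a benzene ring directly, and that ring has a fluorine atom on each of its two meta positions. Each group stays on N3 in the product.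

At 1.0 kcal/mol or less a gap counts as too close to call; all barriers here are electronic energies in the gas phase; the zero of both barriers is the reactant at its lowest located minimum; both levels use one set of geometries, optimised at B3LYP-D3(BJ)/def2-SVP. At B3LYP-D3(BJ)/def2-SVP one finds a barrier of 55.0 kcal/mol for the (trimethylsilyl)methyl member and of 53.6 kcal/mol for the 3,5-difluorophenyl member: the 3,5-difluorophenyl member has the lower barrier, by 1.4 kcal/mol. The (trimethylsilyl)methyl member comes to a barrier of 60.7 kcal/mol at ωB97M-V/def2-TZVP, the 3,5-difluorophenyl member to one of 59.1 kcal/mol: the two lie 1.6 kcal/mol apart, and the 3,5-difluorophenyl member has the lower barrier. The change from B3LYP-D3(BJ)/def2-SVP to ωB97M-V/def2-TZVP moves the (trimethylsilyl)methyl member's barrier by +5.7 kcal/mol and the 3,5-difluorophenyl member's by +5.5 kcal/mol; the 3,5-difluorophenyl member's barrier less the (trimethylsilyl)methyl member's makes a gap of -1.4 kcal/mol before the change and of -1.6 kcal/mol after, a move of 0.2 kcal/mol. Among 86 counted pairs that 41 reactions of the class form, by size, the median move is 5.6 kcal/mol for a barrier and 0.1 kcal/mol for a gap, and eight gaps of ten move by 0.8 kcal/mol or less; 29 of the pairs have a gap that is called at B3LYP-D3(BJ)/def2-SVP: at ωB97M-V/def2-TZVP the order is kept in 28 of these, turned round in none and too close to call in 1; the count takes in this pair too. If a further pair of this class is in question, the estimate of the gap at ωB97M-V/def2-TZVP is the gap at B3LYP-D3(BJ)/def2-SVP, to within 0.8 kcal/mol in eight cases of ten; a barrier by itself moves by 5.6 kcal/mol in the median, at least twice as far as a gap (0.1 kcal/mol); how true either level is lies outside these numbers. This pair's own move of the gap, 0.2 kcal/mol, lies within the 0.8 kcal/mol that covers eight cases of ten; and the order stands: the lower barrier is the 3,5-difluorophenyl member's at B3LYP-D3(BJ)/def2-SVP and at ωB97M-V/def2-TZVP.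

How often such an estimate holds was counted on some computed cases of the class; for further cases it may hold less often.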